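Structures first. I take the azide, `C[N:9]=[N+:3]=[N-:5]`. The three nitrogens form a chain, with N3 joined to both N9 and N5. N9 carries the methyl group. N3 is the middle nitrogen and bears the formal plus charge. N5 is the terminal nitrogen, bears the formal minus charge and has no group on it. Now the alkyne, `COC(C[C:2]#[CH:4])OC`. C2 and C4 share the triple bond. C4 is the terminal carbon and carries one hydrogen. C2 carries a methylene group, and that methylene leads to a carbon with two methoxy groups. That carbon is two bonds from C2, so neither methoxy group stands on a reacting atom. Each molecule has one end with a group on it and one end without.

I write the whole change down: `C[N:9]=[N+:3]=[N-:5].COC(C[C:2]#[CH:4])OC>>COC(C[c:2]1[n:9](C)[n:3][n:5][cH:4]1)OC`.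

As drawn, from left to right, this step is a 1,3-dipolar cycloaddition of an azide to an alkyne.

Now I read the product side. N9-C2 forms. N5-C4 forms. That pairs the nitrogen with the methyl group and the carbon with the side chain, and it pairs the terminal nitrogen with the terminal carbon. The product has a ring of five atoms. N3 stands in it between N9 and N5, and C2 stays joined to C4. The methyl group stays on N9, and the side chain stays on C2. The formal charges are gone from the drawing.

So I have my bonds. What I lack is the path, and I fix my terms for it now. Energies are given in electronic energy at B3LYP-D3(BJ)/def2-SVP in the gas phase, unless something else is named, and a barrier is counted from the complex of the two partners. Bond orders are Wiberg bond orders in the IAO basis.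

Where does the transition state lie? 29% of the stretch of the path in which the bonds change lies before the transition state. I check N9-C2 and N5-C4 at that point. 29% into the stretch of the path in which the bonds change, the electronic energy at B3LYP-D3(BJ)/def2-SVP in the gas phase stands at 19.6 kcal/mol above the complex of the two partners; N9-C2 is 2.24 Å long (bond order 0.25), N5-C4 is 2.12 Å long (0.33).

How high is the barrier? The calculation finds a 19.6 kcal/mol barrier above the complex of the two partners, in electronic energy at B3LYP-D3(BJ)/def2-SVP in the gas phase. Beside it stands a 23.3 kcal/mol barrier above the complex of the two partners, in electronic energy at ωB97M-V/def2-TZVP//B3LYP-D3(BJ)/def2-SVP in the gas phase.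

How far along is the transition state by bond order? The two forming bonds have made 22% of their change in bond order at the transition state, on average: by that measure (under 40% early, over 60% late) it is early; where it lies on the way, in per cent of the stretch, is another measure. Along the path the bonds change in one stage. I take that as settled and walk on.

Next I look at N9-C2 and N5-C4 again. 96% into the stretch of the path in which the bonds change, the electronic energy at B3LYP-D3(BJ)/def2-SVP in the gas phase stands at 54.6 kcal/mol below the complex of the two partners; N9-C2 is 1.50 Å long (bond order 1.13), N5-C4 is 1.40 Å long (1.28).

The path goes on beyond the point at 96% of that stretch: the energy there is still 14.9 kcal/mol above the minimum at the product end of the path. The computed result for the whole step is a reaction energy of -69.5 kcal/mol between the minima at the two ends of the path, in electronic energy at B3LYP-D3(BJ)/def2-SVP in the gas phase.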